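Look at the groups around the reacting atoms in `C/[C:8](N)=[N:2]\[CH2:5][OH:9]>>C[C:8](N)([N:2]=[CH2:5])[OH:9]`. On the left, C8 carries a methyl group and an amino group and is double-bonded to N2. N2 is bonded to the carbon C5, and C5 carries the hydroxyl oxygen O9. On the right, O9 is bonded to C8, beside the methyl and amino groups, while C5 has become a bare methylene end on N2. The hydroxyl group has changed carbons, from one side of the nitrogen to the other.

Four bonds are involved in the same step: C8-O9 forms, C5-O9 breaks, C8-N2 drops to a single bond and C5-N2 rises to a double bond. At the saddle point the reacting atoms form a ring of four atoms, namely C8, N2, C5 and O9.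

The saddle point and the minima on both sides were optimised at B3LYP-D3(BJ)/def2-SVP. Every other level here is a single point on those structures: B3LYP/def2-SVP, M06-2X/def2-TZVP and ωB97M-V/def2-TZVP.

A barrier quoted in a paper always belongs to some level, and that is what a synthetic chemist has to keep in mind when reading one. How high is the barrier for this step? How far does the number differ from one level to the next? And what separates the two ends of the path?

What follows is electronic energy at B3LYP-D3(BJ)/def2-SVP in the gas phase wherever nothing else is named, with each barrier counted from the minimum at the reactant end of the path.

Take the differences one at a time. In electronic energy in the gas phase, the change from B3LYP-D3(BJ)/def2-SVP to B3LYP/def2-SVP//B3LYP-D3(BJ)/def2-SVP moves the barrier, counted from the minimum at the reactant end of the path, by 1.0 kcal/mol, which counts as about the same. For the second change, in electronic energy in the gas phase, the change from B3LYP-D3(BJ)/def2-SVP to M06-2X/def2-TZVP//B3LYP-D3(BJ)/def2-SVP raises the barrier, counted from the minimum at the reactant end of the path, by 5.8 kcal/mol. And for the third, in electronic energy in the gas phase, the change from B3LYP-D3(BJ)/def2-SVP to ωB97M-V/def2-TZVP//B3LYP-D3(BJ)/def2-SVP raises the barrier, counted from the minimum at the reactant end of the path, by 1.1 kcal/mol.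

With the differences laid out, what are the barriers themselves, level by level? The barrier in electronic energy above the minimum at the reactant end of the path in the gas phase, always with the saddle point and the minima on both sides as optimised at B3LYP-D3(BJ)/def2-SVP, comes to 58.7 kcal/mol at B3LYP-D3(BJ)/def2-SVP, 59.7 kcal/mol at B3LYP/def2-SVP, 64.5 kcal/mol at M06-2X/def2-TZVP and 59.8 kcal/mol at ωB97M-V/def2-TZVP.

That leaves the two ends of the path, which I always read beside a barrier. For the whole step the calculation finds a 9.3 kcal/mol reaction energy in electronic energy between the minima at the two ends of the path at B3LYP-D3(BJ)/def2-SVP in the gas phase. Next comes a 9.7 kcal/mol reaction energy in electronic energy between the minima at the two ends of the path at B3LYP/def2-SVP//B3LYP-D3(BJ)/def2-SVP in the gas phase. Then comes an 8.5 kcal/mol reaction energy in electronic energy between the minima at the two ends of the path at M06-2X/def2-TZVP//B3LYP-D3(BJ)/def2-SVP in the gas phase. Last stands a 7.8 kcal/mol reaction energy in electronic energy between the minima at the two ends of the path at ωB97M-V/def2-TZVP//B3LYP-D3(BJ)/def2-SVP in the gas phase.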